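`Clc1ccc([N:4]=[N+:3]=[N-:7])cc1.CC(=O)[C:9]#[CH:1]`

Which atoms make up the ring in which the bonds change when this azide meets this alkyne?

The ring holds N4, N3 and N7 of the azide and C9 and C1 of the alkyne, and the step as drawn is `Clc1ccc([N:4]=[N+:3]=[N-:7])cc1.CC(=O)[C:9]#[CH:1]>>CC(=O)[c:9]1[n:7][n:3][n:4](-c2ccc(Cl)cc2)[cH:1]1`. As drawn, from left to right, this step is a 1,3-dipolar cycloaddition of an azide to an alkyne.

Let us read the molecules one at a time. The azide is `[N-:7]=[N+:3]=[N:4]c1ccc(Cl)cc1`: a chain of three nitrogen atoms, in which N4 carries a benzene ring with chlorine at the ring carbon opposite the attachment to N4, N3 bears a formal positive charge and N7 bears a formal negative charge. The alkyne is `[CH:1]#[C:9]C(C)=O`: C1 bears a hydrogen, C9 bears the acetyl group, and C1-C9 is a triple bond as drawn.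

The product, `CC(=O)[c:9]1[cH:1][n:4](-c2ccc(Cl)cc2)[n:3][n:7]1`, is drawn with a ring of five atoms, three of them nitrogen and two of them carbon. Two bonds form on the way: N4-C1 and N7-C9. N3 takes part in neither of them and stands between N4 and N7 in the new ring. In the drawn product, C1 keeps its hydrogen and is bonded to N4, which keeps the chlorinated benzene ring. C9 keeps the acetyl group and is bonded to N7.

Those two new bonds are what we follow along the path, and two conventions come in here. Unless something else is named, an energy here is an electronic energy at B3LYP-D3(BJ)/def2-SVP in the gas phase and a barrier is counted from the complex of the two partners. In the same way, by bond order is meant the Wiberg bond order in the IAO basis.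

Take the pairs N4 with C1 and N7 with C9: once 26% of the stretch of the path in which the bonds change lies behind, the electronic energy at B3LYP-D3(BJ)/def2-SVP in the gas phase has come to 16.6 kcal/mol above the complex of the two partners; N4-C1 measures 2.17 Å (bond order 0.25), N7-C9 measures 2.32 Å (0.20).

Where does the transition state lie? The transition state comes at 32% of the stretch of the path in which the bonds change.

How high does it stand? In the calculation the climb comes out as a barrier of 17.0 kcal/mol above the complex of the two partners, in electronic energy at B3LYP-D3(BJ)/def2-SVP in the gas phase. Beside it the calculation also gives a barrier of 20.7 kcal/mol above the complex of the two partners, in electronic energy at ωB97M-V/def2-TZVP//B3LYP-D3(BJ)/def2-SVP in the gas phase.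

How far have the two forming bonds come at that point? At the transition state the two forming bonds stand, on average, at 22% of their change in bond order; under 40% counts as early and over 60% as late, so it is early; the per cent of the stretch measures something else, the place on the way. The path has a single stage.

Now look at N4-C1 and N7-C9 again: once 52% of the stretch of the path in which the bonds change lies behind, the electronic energy at B3LYP-D3(BJ)/def2-SVP in the gas phase has come to 10.5 kcal/mol above the complex of the two partners; N4-C1 measures 1.89 Å (bond order 0.60), N7-C9 measures 2.01 Å (0.55). At 52% of that stretch the path is not yet at its end: the energy there lies 82.5 kcal/mol above the minimum at the product end of the path. For the whole step the calculation gives a reaction energy that comes to -72.0 kcal/mol between the minima at the two ends of the path, in electronic energy at B3LYP-D3(BJ)/def2-SVP in the gas phase.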